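Which bonds have to be made and broken in `ClC=[C:8]=[O:6].CO[C:3](C)=[C:7]=O>>CO[C@@:3]1(C)/[C:8](=C\Cl)[O:6][C:7]1=O`? Two bonds form: C3-C8 and C7-O6. No bond breaks as drawn. Two double bonds are used up instead: C3-C7 drops to a single bond, and C8-O6 drops to a single bond.

What are the two molecules that meet here? Each is a ketene, with a middle carbon that holds two double bonds. In `[O:6]=[C:8]=CCl` that middle carbon is C8, doubly bonded to O6 and to the carbon that bears the chlorine and a hydrogen. In `CO[C:3](C)=[C:7]=O` the middle carbon is C7, doubly bonded to C3 and to its own oxygen, and C3 bears a methoxy group and a methyl group.

Which atom joins which? C3, the end carbon of one ketene, bonds to C8, the middle carbon of the other. O6, the oxygen of the chlorine-bearing ketene, bonds to C7, the middle carbon of the methoxy-bearing one. So the two molecules take part differently: one offers its carbon-carbon double bond, the other its carbon-oxygen double bond.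

What stands at the end? The product `CO[C@:3]1(C)[C:7](=O)[O:6]/[C:8]1=C/Cl` holds a four-membered ring of three carbons and one oxygen. Going round it, C3 is bonded to C8, C8 to O6, O6 to C7, and C7 to C3. C7 keeps its double bond to its own oxygen, so C7 and O6 make up an ester group inside the ring. C8 keeps its double bond to the chlorine-bearing carbon, which now stands outside the ring. C3 carries four different substituents, the methoxy group, the methyl group, C7 and C8, and is drawn with one configuration. No hydrogen moves, no atom leaves, and no drawn structure bears a formal charge.

How high is the barrier to this ring closure?

No structure was relaxed in a solvent: each number there rests on single points at the gas-phase geometries and is set against the gas phase; energies are electronic, at B3LYP-D3(BJ)/def2-SVP, the barrier counted from the complex of the two partners; 0.5 kcal/mol or less counts as about the same. The calculation gives this step a barrier of 15.5 kcal/mol in the gas phase. For acetonitrile, the conductor-like model lowers the barrier by 3.3 kcal/mol; SMD lowers it by 3.9 kcal/mol. For toluene, the conductor-like model lowers the barrier by 1.8 kcal/mol; SMD lowers it by 1.9 kcal/mol. In the conductor-like model the barrier comes out 1.5 kcal/mol lower in acetonitrile than in toluene.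

By charge is meant the IAO charge. The labelled atoms as drawn are C3, C7, C8 and O6: at them C3-C8 forms, C7-O6 forms, C3-C7 drops to a single bond and C8-O6 drops to a single bond. The labelled atoms bear 0.25 e more charge, whatever its sign, at the transition state than at the reactant end of the path. Of every 100 steps computed alike whose labelled atoms bear over 0.10 e more charge, signs aside, at the transition state, acetonitrile in the conductor-like model lowers the barrier in 64, leaves it about the same in 21 and raises it in 15: this step is one of the 64 with the lower barrier; in SMD acetonitrile lowers this step's barrier.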